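`CS(=O)(=O)[N:3]=[N+:2]=[N-:9].COC[C:6](C(=O)OC)=[CH2:4]`

N3-C4 forms and N9-C6 forms, two new bonds; N3-N2 drops to a single bond and C4-C6 drops to a single bond. Neither of those two atom pairs comes apart: both stay joined in the product. Written out in one line, the reaction is `CS(=O)(=O)[N:3]=[N+:2]=[N-:9].COC[C:6](C(=O)OC)=[CH2:4]>>COC[C@:6]1(C(=O)OC)[N:9]=[N:2][N:3](S(C)(=O)=O)[CH2:4]1`.

Take the azide: `CS(=O)(=O)N=[N+]=[N-]`, labelled `CS(=O)(=O)[N:3]=[N+:2]=[N-:9]`. A methyl group sits on a sulfonyl sulfur with its two oxygens, and that sulfur carries a chain of three nitrogens. N3 is the nitrogen on sulfur, N2 the middle one with the formal plus charge, and N9 the terminal one with the formal minus charge.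

The alkene is `C=C(COC)C(=O)OC`, labelled `COC[C:6](C(=O)OC)=[CH2:4]`. C4 is a plain methylene end with two hydrogens and no other group. C6 has no hydrogen and holds two groups: a methyl ester, joined through its carbonyl carbon, and a methoxymethyl group, joined through its methylene carbon.

The two molecules meet end to end. The nitrogen with the sulfonyl group goes to the methylene end of the alkene, and the terminal nitrogen goes to the carbon with both substituents.

The product is `COC[C@@]1(C(=O)OC)CN(S(C)(=O)=O)N=N1`, labelled `COC[C@:6]1(C(=O)OC)[N:9]=[N:2][N:3](S(C)(=O)=O)[CH2:4]1`, a five-membered ring of three nitrogens and two carbons. Going round it, the atoms run C6, N9, N2, N3, C4 and back to C6. The drawing has a double bond between N9 and N2 and a single bond between N2 and N3. The sulfonyl group stays on N3, which now has three single bonds: to sulfur, to N2 and to C4. C4 is a ring methylene between N3 and C6. The ester and the methoxymethyl group both stay on C6, now a ring carbon with four different groups on it. The formal charges of the azide are gone, and the product is drawn with none.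

This reaction's class has a card, which rests on 46 reactions of our own computing; each is, as drawn, a 1,3-dipolar cycloaddition of an azide to an alkene, and has a path that joins its two ends; all of them are computed here along the path that bonds the substituted carbon of the alkene to the terminal nitrogen of the azide, and pair an azide with a 1,1-disubstituted alkene. At ωB97M-V/def2-TZVP//B3LYP-D3(BJ)/def2-SVP in the gas phase, all energies are electronic; a barrier counts from the separated molecules. From 15.7 kcal/mol to 22.0 kcal/mol run the middle eight tenths of the card's barriers; the median of all is 19.2 kcal/mol. With each member left out in turn, the median of the others misses its barrier by 2.5 kcal/mol on the mean and comes within two kcal/mol for 33% of them. Made without this reaction, the estimate is 19.2 kcal/mol. The calculation gives a barrier of 17.1 kcal/mol. Among the card's barriers this one lies inside the span that holds eight of ten. The estimate came out 2.1 kcal/mol too high, a miss about as large as the card's mean error of 2.5 kcal/mol. At the saddle point, N3-C4 measures 2.02 Å to 2.18 Å in eight of ten of the card's reactions, 2.14 Å by the card's estimate and 2.04 Å in the calculation; N9-C6 measures 2.14 Å to 2.28 Å in eight of ten of the card's reactions, 2.18 Å by the card's estimate and 2.28 Å in the calculation. As judged by how far its bonds have changed, the saddle point is early.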